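`C[CH:6](C)[CH2:1][O:5][NH2:8]`

Two bonds break and one forms in this step: C6-C1 breaks, N8-H8 breaks, and C6-H8 forms. The starting molecule is `CC(C)CON`, with the labels `C[CH:6](C)[CH2:1][O:5][NH2:8]`. Its chain runs from the branched carbon C6, which bears two methyl groups, through the methylene carbon C1 and the oxygen O5 to the terminal nitrogen N8, and H8 is one of the hydrogens on N8. The hydrogen travels from one end of this chain to the other. Once C6 has taken up H8 and let go of C1, it leaves with its two methyl groups as `C[CH2:6]C`. What remains is the fragment of three heavy atoms C1, O5 and N8, drawn as `[H]/[N:8]=[O+:5]/[CH2-:1]`, with a positive formal charge on O5, a negative formal charge on C1, and a double bond between N8 and O5. At the saddle point the reacting atoms C6, C1, O5, N8 and H8 form a ring of five atoms. The whole change reads `C[CH:6](C)[CH2:1][O:5][NH2:8]>>[H]/[N:8]=[O+:5]/[CH2-:1].C[CH2:6]C`.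

The saddle point and the minima on both sides were optimised at a single level, and each further level is a single point on those structures. For the energies, the level is B3LYP-D3(BJ)/def2-SVP in the gas phase and the energies are given in electronic energy, unless something else is named; a barrier is counted from the minimum at the reactant end of the path. How high is the barrier for a step that splits a neutral chain into an alkane and a fragment drawn with separated charges? By how much does that number move when the level changes? What does the step cost between its two end minima?

With the geometries held as optimised, the barrier in electronic energy above the minimum at the reactant end of the path in the gas phase, always with the saddle point and the minima on both sides as optimised at B3LYP-D3(BJ)/def2-SVP, comes to 82.3 kcal/mol at B3LYP-D3(BJ)/def2-SVP, 83.0 kcal/mol at B3LYP/def2-SVP, 90.1 kcal/mol at M06-2X/def2-TZVP and 89.7 kcal/mol at ωB97M-V/def2-TZVP.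

The reaction energies come next, in the same order of levels. The level of the geometry itself yields a reaction energy of 56.3 kcal/mol in electronic energy between the minima at the two ends of the path at B3LYP-D3(BJ)/def2-SVP in the gas phase. The single point next in line returns a reaction energy of 55.0 kcal/mol in electronic energy between the minima at the two ends of the path at B3LYP/def2-SVP//B3LYP-D3(BJ)/def2-SVP in the gas phase. The third level in the series gives a reaction energy of 63.4 kcal/mol in electronic energy between the minima at the two ends of the path at M06-2X/def2-TZVP//B3LYP-D3(BJ)/def2-SVP in the gas phase. From the fourth level comes a reaction energy of 63.2 kcal/mol in electronic energy between the minima at the two ends of the path at ωB97M-V/def2-TZVP//B3LYP-D3(BJ)/def2-SVP in the gas phase.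

There remain the shifts of the barrier against the level of the geometry. Set against B3LYP-D3(BJ)/def2-SVP, B3LYP/def2-SVP//B3LYP-D3(BJ)/def2-SVP moves the barrier, counted from the minimum at the reactant end of the path, by 0.7 kcal/mol, which counts as about the same, both in electronic energy in the gas phase. Set against B3LYP-D3(BJ)/def2-SVP, M06-2X/def2-TZVP//B3LYP-D3(BJ)/def2-SVP raises the barrier, counted from the minimum at the reactant end of the path, by 7.7 kcal/mol, both in electronic energy in the gas phase. Set against B3LYP-D3(BJ)/def2-SVP, ωB97M-V/def2-TZVP//B3LYP-D3(BJ)/def2-SVP raises the barrier, counted from the minimum at the reactant end of the path, by 7.4 kcal/mol, both in electronic energy in the gas phase.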